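`C[C:8]1=[CH:1][C@@H:3](c2ccncc2)[O:7]1>>C[C:8](/[CH:1]=[CH:3]/c1ccncc1)=[O:7]`

`C[C:8]1=[CH:1][C@@H:3](C2OCCO2)[O:7]1>>C[C:8](/[CH:1]=[CH:3]/C1OCCO1)=[O:7]`

Each of the two reactions drawn here, read from left to right, is a four-electron ring opening of a 2H-oxete.

Single change between the two structures: the group on C3. The 4-pyridyl member carries a pyridine ring there, joined through the carbon opposite its nitrogen. The 1,3-dioxolan-2-yl member carries a saturated five-membered ring with two oxygens, joined through the carbon between those oxygens.

Rest of the drawing is shared. Each reactant has a four-membered ring of three carbons and one oxygen. Going round it: O7, C8, C1, C3, with a double bond between C8 and C1 and a methyl group on C8. C3 also carries a hydrogen, and its configuration is drawn.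

Bond changes, same in both: O7-C3 breaks, and that opens the ring. O7-C8 rises to a double bond, C1-C3 rises to a double bond, and C8-C1 drops to a single bond. The changed group therefore stands directly on an atom that loses a bond.

Each product is an open-chain methyl ketone. C8 is the carbonyl carbon with O7 as its oxygen, and the drawing has C8 and the varied group trans across C1-C3. Neither the pyridine ring nor the dioxolane ring changes its bonds.

No lower barrier is named where the two lie within 1.0 kcal/mol; both kinds of energy are asked on one set of geometries, optimised at B3LYP-D3(BJ)/def2-SVP, with the harmonic frequencies from there; the numbers compared are barriers at B3LYP-D3(BJ)/def2-SVP in the gas phase; either member's barrier starts from the reactant at its lowest located minimum; the zero-point-corrected energy is the electronic energy plus the zero-point energy of the harmonic vibrations.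

In electronic energy the calculation gives 19.9 kcal/mol for the 4-pyridyl member and 25.8 kcal/mol for the 1,3-dioxolan-2-yl member; the 4-pyridyl member's is the lower by 5.9 kcal/mol.

In the zero-point-corrected energy, the 4-pyridyl member has a barrier of 18.5 kcal/mol and the 1,3-dioxolan-2-yl member one of 24.0 kcal/mol: the two lie 5.5 kcal/mol apart, and the 4-pyridyl member has the lower barrier.

The barriers move by -1.4 kcal/mol for the 4-pyridyl member and by -1.8 kcal/mol for the 1,3-dioxolan-2-yl member between electronic energy and the zero-point-corrected energy; the gap between the two, counted as the 1,3-dioxolan-2-yl member's barrier less the 4-pyridyl member's, changes from +5.9 kcal/mol to +5.5 kcal/mol, by 0.4 kcal/mol.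

Across 368 counted pairs of 264 reactions in this class, a gap moves by 0.1 kcal/mol in the median where a barrier moves by 1.8 kcal/mol (sizes alone), and by 0.3 kcal/mol or less in eight pairs of ten; counted over the 296 pairs whose gap is called in electronic energy: the same order in the zero-point-corrected energy in 291, the other order in none, too close to call in 5; the count holds this pair too.

Where a further pair of the class comes in, the gap in electronic energy carries over to the zero-point-corrected energy as it is, within 0.3 kcal/mol in eight cases of ten; the barriers themselves move at least twice as far: 1.8 kcal/mol in the median against 0.1 kcal/mol; none of these numbers says how accurate the harmonic treatment is.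

This pair's own move of the gap, 0.4 kcal/mol, lies beyond the 0.3 kcal/mol of eight in ten; the pair's order holds: the 4-pyridyl member has the lower barrier in electronic energy and in the zero-point-corrected energy.

How often such an estimate holds was counted on some computed cases of the class; for further cases it may hold less often.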